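The ring of atoms in which the bonds change belongs to this reaction: `C[C:5](N)=[O:9].C=[CH:2][CH:3](C)[NH2:7]>>[H]/[N:7]=[CH:3]/C.C=[CH:2][C:5](C)(N)[OH:9]`. At the saddle point the reacting atoms form a ring of six atoms: C2, C3, N7, H7, O9 and C5.

Which bonds change around that ring? The drawn structures say it. C2-C5 forms and H7-O9 forms. C3-C2 breaks and N7-H7 breaks. C3-N7 rises to a double bond, and C5-O9 drops to a single bond.

Where do the atoms end up? Two molecules go in and two come out. The vinyl group passes from C3 to C5, and H7 passes from N7 to O9. C5 then bears four groups: a methyl group, an amino group, a hydroxyl group and the vinyl group.

At which level were the structures found? The saddle point and the minima on both sides were optimised at B3LYP-D3(BJ)/def2-SVP, and that is the geometry's own level. The two further levels here are single points on those geometries.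

How high is the barrier, what is the reaction energy, and how far does each number differ from level to level? The geometry's own level comes first. Energies are given in electronic energy at B3LYP-D3(BJ)/def2-SVP in the gas phase, unless something else is named, and a barrier is counted from the separated molecules. The calculation gives a 64.5 kcal/mol barrier in electronic energy above the separated molecules at B3LYP-D3(BJ)/def2-SVP in the gas phase. Beside it stands a reaction energy in electronic energy between the separate, relaxed molecules of the two sides at B3LYP-D3(BJ)/def2-SVP in the gas phase that comes to 24.4 kcal/mol.

What does M06-2X/def2-TZVP give on these geometries? On those geometries the calculation yields a 73.4 kcal/mol barrier in electronic energy above the separated molecules at M06-2X/def2-TZVP//B3LYP-D3(BJ)/def2-SVP in the gas phase. For the two sides of the reaction it yields a reaction energy in electronic energy between the separate, relaxed molecules of the two sides at M06-2X/def2-TZVP//B3LYP-D3(BJ)/def2-SVP in the gas phase that comes to 21.5 kcal/mol. Set against B3LYP-D3(BJ)/def2-SVP, M06-2X/def2-TZVP//B3LYP-D3(BJ)/def2-SVP raises the barrier, counted from the separated molecules, by 8.9 kcal/mol, both in electronic energy in the gas phase.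

And what does ωB97M-V/def2-TZVP give on the same geometries? On those geometries the result is a 74.9 kcal/mol barrier in electronic energy above the separated molecules at ωB97M-V/def2-TZVP//B3LYP-D3(BJ)/def2-SVP in the gas phase. Alongside that barrier stands a reaction energy in electronic energy between the separate, relaxed molecules of the two sides at ωB97M-V/def2-TZVP//B3LYP-D3(BJ)/def2-SVP in the gas phase that comes to 21.9 kcal/mol. Set against B3LYP-D3(BJ)/def2-SVP, ωB97M-V/def2-TZVP//B3LYP-D3(BJ)/def2-SVP raises the barrier, counted from the separated molecules, by 10.4 kcal/mol, both in electronic energy in the gas phase.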